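`FC(F)(F)c1cccc(/[C:7]([CH3:4])=[CH:1]/[CH:5]=[O:9])c1`

C7 carries a methyl group, C4, and an aryl ring, and it is double-bonded to C1, which carries the aldehyde group made up of C5 and O9: `FC(F)(F)c1cccc(/[C:7]([CH3:4])=[CH:1]/[CH:5]=[O:9])c1>>FC(F)(F)c1cccc([C:7](=[CH2:4])/[CH:1]=[CH:5]\[OH:9])c1`.

The step drawn here, read from left to right, is a [1,5] sigmatropic shift of hydrogen from a methyl group, cis to the carbonyl group, to the oxygen of an enone or enal, giving a dienol.

The molecule on the left is an unsaturated aldehyde with a trifluoromethyl group on the aryl ring, meta to C7. C1 and C5 each hold one hydrogen, and C7 holds none. Of the three hydrogens on C4, the one that reacts is H4. O9 holds no hydrogen on the left-hand side, and its one partner there is C5. The molecule on the right is a dienol, with a hydroxyl group on O9 at one end of the chain and a methylene end at C4 at the other. The chain runs C4, C7, C1, C5, O9: five atoms, with C4 and O9 as its two ends.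

H4 passes from C4 to O9. The H4-O9 bond is new on the product side, and the H4-C4 bond is gone. C4-C7 rises to a double bond and C7-C1 drops to a single bond. C1-C5 rises to a double bond and C5-O9 drops to a single bond. The two double bonds of the product, C4-C7 and C1-C5, are joined through C7-C1, and O9 sits on the diene at C5.

All energies are electronic energies in the gas phase; the geometries come from B3LYP-D3(BJ)/def2-SVP and stay the same at both levels; each reaction energy is taken between the reactant and the product, each at its lowest located minimum. This step's reaction energy is 5.8 kcal/mol at M06-2X/def2-TZVP and 7.6 kcal/mol at ωB97M-V/def2-TZVP; that is a shift of +1.8 kcal/mol. Among the 153 steps counted for this class, the shift has a median of +1.8 kcal/mol, eight of ten from +1.5 kcal/mol to +2.0 kcal/mol; this step, one of those counted, lies inside that span. For a further step in this class, add 1.8 kcal/mol to the value at M06-2X/def2-TZVP, and the result estimates its reaction energy at ωB97M-V/def2-TZVP; the margin is 0.3 kcal/mol, as far as that span reaches from the median; that margin is on the change of level alone. On this step 5.8 kcal/mol plus 1.8 kcal/mol gives 7.6 kcal/mol, which is the value computed at ωB97M-V/def2-TZVP to the tenth.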